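`CC(=O)[N-:5]/[N+:2](C)=[N:8]/C.CO[C:7](C)=[CH2:6]`

The bonds to make are N8-C6 and N5-C7, and they join the two molecules of `CC(=O)[N-:5]/[N+:2](C)=[N:8]/C.CO[C:7](C)=[CH2:6]>>CO[C@:7]1(C)[N:5](C(C)=O)[N:2](C)[N:8](C)[CH2:6]1`. As drawn, from left to right, this step is a 1,3-dipolar cycloaddition of an azimine to an alkene. The azimine, `CC(=O)[N-:5]/[N+:2](C)=[N:8]/C`, is an open chain of three nitrogens, N5, N2 and N8. N5 is the end with the formal negative charge, and it carries an acetyl group. N2, in the middle, carries a methyl group and the formal positive charge, and a double bond links it to N8, the opposite end, which bears a methyl group of its own. The alkene, `CO[C:7](C)=[CH2:6]`, has its double bond between C6 and C7. C6 is a methylene end with two hydrogens; C7 bears a methoxy group and a methyl group. The new bond N8-C6 ties the methylene end to the nitrogen with the methyl group, and the new bond N5-C7 ties the carbon with the methoxy group to the nitrogen with the acetyl group. The product, `CO[C@:7]1(C)[N:5](C(C)=O)[N:2](C)[N:8](C)[CH2:6]1`, is a neutral five-membered ring of three nitrogens and two carbons. The formal charges of N5 and N2 are gone, and C7 is drawn with one configuration. N8-N2 drops to a single bond and C6-C7 drops to a single bond; neither pair of atoms comes apart. A reaction energy is the difference between the separate, relaxed molecules of the two sides; the geometries come from B3LYP-D3(BJ)/def2-SVP and stay the same at both levels; all energies are electronic energies in the gas phase. At B3LYP-D3(BJ)/def2-SVP this step's reaction energy is -43.9 kcal/mol; at ωB97M-V/def2-TZVP it is -45.1 kcal/mol: a shift of -1.2 kcal/mol. Within the class, over 232 counted steps, the same change of level shifts the reaction energy by -1.5 kcal/mol in the median, by -2.9 kcal/mol to -0.2 kcal/mol in eight of ten; this step, one of those counted, lies inside that span. For a further step in this class, its reaction energy at B3LYP-D3(BJ)/def2-SVP less 1.5 kcal/mol stands for the one at ωB97M-V/def2-TZVP, usually to within 1.4 kcal/mol, as far as that span reaches from the median; such a margin covers the move from one level to the other and says nothing of the error left at the second. This step by the rule: -43.9 kcal/mol less 1.5 kcal/mol comes to -45.4 kcal/mol; the value computed at ωB97M-V/def2-TZVP is -45.1 kcal/mol; 0.3 kcal/mol apart, inside the margin.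

How often such an estimate holds was counted on some computed cases of the class; for further cases it may hold less often.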